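`CC(C)(C)[C:4](=[O:5])[N-:8][N+:6]#[C:1]C#N`

Nothing has to be broken here and one bond has to be made, C1-O5, as drawn: `CC(C)(C)[C:4](=[O:5])[N-:8][N+:6]#[C:1]C#N>>CC(C)(C)[c:4]1[o:5][c:1](C#N)[n:6][n:8]1`. As drawn, from left to right, this step is a ring closure of an N-acyl nitrile imine to a 1,3,4-oxadiazole.

Read along the reactant, a chain runs from O5 through C4, N8 and N6 to C1. C4 carries the tert-butyl group and a double bond to O5. N8 bears the formal negative charge and N6 the formal positive charge, and N6 is tied to C1 by a triple bond. C1 carries the cyano group. The two ends of this chain, O5 and C1, are the atoms that join. In the drawn product C4-O5 drops to a single bond and N8-C4 rises to a double bond. C1-N6, triple in the reactant, stands as a ring bond in the product. The product is a five-membered ring bearing the tert-butyl group and the cyano group.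

The saddle point and the minima on both sides were optimised at B3LYP-D3(BJ)/def2-SVP in the gas phase. Every other level in this discussion is a single-point calculation on those optimised structures. The discussion stays with this one saddle point and passes no judgement on any level. How high does the saddle point stand at the level of its geometry? And how far does that number differ from level to level?

Here the level is B3LYP-D3(BJ)/def2-SVP in the gas phase, energies are told in electronic energy and a barrier is measured from the reactant at its lowest located minimum, save where something else is named.

One shift keeps the basis set and changes the functional. From B3LYP-D3(BJ)/def2-SVP to B3LYP/def2-SVP//B3LYP-D3(BJ)/def2-SVP the barrier, counted from the reactant at its lowest located minimum, moves by 0.8 kcal/mol: the two values count as about the same; both barriers are in electronic energy in the gas phase. The next keeps the functional and changes the basis set. From B3LYP-D3(BJ)/def2-SVP to B3LYP-D3(BJ)/6-31G(d)//B3LYP-D3(BJ)/def2-SVP the barrier, counted from the reactant at its lowest located minimum, falls by 2.7 kcal/mol; both barriers are in electronic energy in the gas phase. The remaining two levels differ from the geometry's own in functional and in basis set alike. From B3LYP-D3(BJ)/def2-SVP to M06-2X/6-311+G(d,p)//B3LYP-D3(BJ)/def2-SVP the barrier, counted from the reactant at its lowest located minimum, moves by 1.0 kcal/mol: the two values count as about the same; both barriers are in electronic energy in the gas phase. From B3LYP-D3(BJ)/def2-SVP to ωB97X-D/6-311+G(d,p)//B3LYP-D3(BJ)/def2-SVP the barrier, counted from the reactant at its lowest located minimum, falls by 1.2 kcal/mol; both barriers are in electronic energy in the gas phase.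

Now the barriers themselves, with the levels in the same sequence. Level after level on the same structures (the saddle point and the minima on both sides, from B3LYP-D3(BJ)/def2-SVP), the barrier in electronic energy above the reactant at its lowest located minimum in the gas phase reads 8.7 kcal/mol at B3LYP-D3(BJ)/def2-SVP, 9.5 kcal/mol at B3LYP/def2-SVP, 6.0 kcal/mol at B3LYP-D3(BJ)/6-31G(d), 9.7 kcal/mol at M06-2X/6-311+G(d,p) and 7.5 kcal/mol at ωB97X-D/6-311+G(d,p).

The reaction energies take the same sequence of levels, opening with the geometry's own. From reactant to product, the calculation assigns the step a reaction energy of -29.5 kcal/mol between the reactant and the product, each at its lowest located minimum, in electronic energy at B3LYP-D3(BJ)/def2-SVP in the gas phase. Next in the sequence comes a reaction energy of -29.2 kcal/mol between the reactant and the product, each at its lowest located minimum, in electronic energy at B3LYP/def2-SVP//B3LYP-D3(BJ)/def2-SVP in the gas phase. The third place holds a reaction energy of -34.2 kcal/mol between the reactant and the product, each at its lowest located minimum, in electronic energy at B3LYP-D3(BJ)/6-31G(d)//B3LYP-D3(BJ)/def2-SVP in the gas phase. The fourth place holds a reaction energy of -39.8 kcal/mol between the reactant and the product, each at its lowest located minimum, in electronic energy at M06-2X/6-311+G(d,p)//B3LYP-D3(BJ)/def2-SVP in the gas phase. The sequence closes with a reaction energy of -39.0 kcal/mol between the reactant and the product, each at its lowest located minimum, in electronic energy at ωB97X-D/6-311+G(d,p)//B3LYP-D3(BJ)/def2-SVP in the gas phase.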